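`C[C:3](=[O:2])[C:9](C(F)(F)F)=[C:4]=[O:1].[CH2:6]=[O:8]`

O2-C6 and C4-O8 form in `C[C:3](=[O:2])[C:9](C(F)(F)F)=[C:4]=[O:1].[CH2:6]=[O:8]>>C[C:3]1=[C:9](C(F)(F)F)[C:4](=[O:1])[O:8][CH2:6][O:2]1`, and O2-C3, C9-C4 and C6-O8 each drop to a single bond. The step drawn here, read from left to right, is a [4+2] cycloaddition of an alpha-oxoketene with a carbonyl compound to a 1,3-dioxin-4-one. What are you looking at on the left? `C[C:3](=[O:2])[C:9](=[C:4]=[O:1])C(F)(F)F` is the alpha-oxoketene, and it carries an acetyl group on C9, with C3 as the carbonyl carbon of that group and O2 as its oxygen. `[CH2:6]=[O:8]` is formaldehyde, with C6 as its carbon and O8 as its oxygen. And on the right? `C[C:3]1=[C:9](C(F)(F)F)[C:4](=[O:1])[O:8][CH2:6][O:2]1` is a single six-membered ring. Which atoms meet? O2-C6 joins the acetyl oxygen to the formaldehyde carbon, and C4-O8 joins the central ketene carbon to the formaldehyde oxygen. Where does the new double bond of the ring lie? C3-C9 rises to a double bond. Is any atom lost from either molecule? No: every atom of both reactants stands in the product, and the drawing has no bond that breaks outright. What do you find at the reacting carbons? C3 bears a methyl group and C9 bears the trifluoromethyl group. C6, a carbonyl carbon on the left, is a methylene on the right, set between O2 and O8. Geometries, harmonic frequencies and energies are all computed at B3LYP-D3(BJ)/def2-SVP in the gas phase; the class is one in which two molecules become one; the two reaction energies told here are taken between the separate, relaxed molecules of the two sides, as the product side's energy less the reactant side's. The electronic reaction energy of this step, -36.0 kcal/mol, becomes -29.7 kcal/mol with zero-point energy: the correction amounts to +6.3 kcal/mol. Every vibration keeps some energy even at absolute zero, its zero-point energy; one molecule made from two has more vibrations than the two had together. For the 22,029 computed steps of whatever class in which two molecules become one, the largest with 28 non-hydrogen atoms, the correction has a median of +4.5 kcal/mol, and four in five lie between +3.4 kcal/mol and +5.6 kcal/mol; a step of an unknown class can go by this: add 4.5 kcal/mol to its electronic reaction energy, give or take 1.1 kcal/mol. That count is mostly of cycloadditions, though, and a whole class of any kind can lie outside its margin. +5.1 kcal/mol is the median correction of 473 counted steps of this one class; four in five of them lie from +4.4 kcal/mol to +6.4 kcal/mol; this step's own correction lies inside that range. The class's rule gives a further step's reaction energy with zero-point energy as its electronic reaction energy plus 5.1 kcal/mol, give or take 1.3 kcal/mol (how far that range reaches from its median); what the margin covers is the correction's spread, not the error of a reaction energy. Here the rule by the count of molecules yields -31.5 kcal/mol and the calculation -29.7 kcal/mol: a gap of 1.8 kcal/mol, outside that rule's margin of 1.1 kcal/mol. By the class's rule the estimate is -36.0 kcal/mol plus 5.1 kcal/mol, or -30.9 kcal/mol: a gap of 1.2 kcal/mol to the computed -29.7 kcal/mol, inside that rule's margin of 1.3 kcal/mol; on this step the class's rule is the closer of the two.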